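Let us start with what the forecaster has in front of it, and what it lacks. It has the drawn reactant `C=CO[C@@H](C=C)OC`, the drawn product `CO/C=C\CCC=O`, the list of bonds that change, the level and the medium. It has no energy, no distance, no bond order from any calculation.

We put the labelled reaction on the board: `CO[C@@H:1]([O:6][CH:9]=[CH2:5])[CH:4]=[CH2:3]>>CO/[CH:1]=[CH:4]\[CH2:3][CH2:5][CH:9]=[O:6]`. Reading the drawing, O6 links C1 to the vinyl carbon C9, and C9 carries the terminal methylene C5. On the other side C1 carries a methoxy group and the vinyl unit made of C4 and C3. The O6-C1 bond breaks. The C5-C3 bond forms. C9-O6 rises to a double bond and C1-C4 rises to a double bond. C5-C9 drops to a single bond and C4-C3 drops to a single bond. The six reacting atoms close a ring at the transition state, and the shape asked about is the chair.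

Now the reasoning from the structures alone. The forecaster reasoned that the methoxy group on C1 would decide the matter. It reasoned that an alkoxy group on the carbon that gives up its oxygen should stabilise positive charge building there. Bond breaking was therefore expected to run in front of bond making. The forecaster argued that this should bring the barrier down against the parent without the group. For the geometry, the forecaster expected the breaking contact to be stretched beyond that of the parent case, and it reasoned that the forming carbon-carbon contact would stay long since the group should delay that bonding. The forecaster judged that both partial bonds would stand about midway, so the transition state should be central.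

We turn to the calculation, geometry before energy. The saddle point is a chair of six atoms with a single imaginary frequency of 352i cm-1, and it shows C5-C3 at 2.48 Å and O6-C1 at 2.00 Å at the transition state. For reference, the path has an O6-C1 distance of 1.43 Å at the reactant end of the path and a C5-C3 distance of 1.55 Å at the product end of the path. How far has each bond gone? A word on terms: by bond order is meant the Wiberg bond order in the IAO basis, by charge the IAO charge, at B3LYP-D3(BJ)/def2-SVP. At this level O6-C1 has covered 62% of the way to its product bond order at the transition state, while C5-C3 has covered 26% of the way to its product bond order. C5-C3 is thus less far along than the forecaster's guess of about midway. As for the sequence, along the path O6-C1 changes before C5-C3, and the path runs in one stage. What happens to the charge on the two atoms that part? At this level we find a charge of 0.27 e on C1 at the reactant end of the path and a charge of -0.35 e on O6. The saddle point then carries a charge of 0.20 e on C1 at the transition state and a charge of -0.47 e on O6. The forecaster's guess that positive charge would build on C1 does not hold at this level.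

Now we need an energy, and a convention for it: unless something else is named, an energy here is an electronic energy at B3LYP-D3(BJ)/def2-TZVP on geometries from B3LYP-D3(BJ)/def2-SVP in the gas phase, and a barrier is counted from the reactant at its lowest located minimum. The calculation gives a 22.0 kcal/mol barrier, and for the whole step a reaction energy of -15.7 kcal/mol between the separate, relaxed molecules of the two sides at B3LYP-D3(BJ)/def2-TZVP. How much hangs on the functional? At the levels we have, on this one geometry the barrier comes to 23.7 kcal/mol at B3LYP-D3(BJ)/def2-SVP, 32.8 kcal/mol at M06-2X/def2-SVP, 30.9 kcal/mol at M06-2X/def2-TZVP, 26.8 kcal/mol at PBE0-D3(BJ)/def2-SVP and 22.0 kcal/mol at B3LYP-D3(BJ)/def2-TZVP. For the medium, going from the gas phase to a conductor-like polarizable continuum model of toluene at B3LYP-D3(BJ)/def2-SVP lowers the barrier by 1.2 kcal/mol, and going from the gas phase to a conductor-like polarizable continuum model of acetonitrile at B3LYP-D3(BJ)/def2-SVP lowers the barrier by 2.2 kcal/mol.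

That leaves the guesses, one at a time. On the height of the climb: the blind forecast of 22.5 kcal/mol for the barrier in electronic energy above the reactant at its lowest located minimum at B3LYP-D3(BJ)/def2-TZVP//B3LYP-D3(BJ)/def2-SVP in the gas phase came out 0.5 kcal/mol too high, which counts as a hit. On the new carbon-carbon contact: the blind forecast of 2.35 Å for C5-C3 at the transition state came out 0.13 Å too short, which counts as a hit. On the parting carbon-oxygen contact: the forecast of 2.15 Å for O6-C1 came out 0.15 Å too long, which counts as a hit. On where the saddle point lies along the path: the blind forecast that the transition state would be central holds: the saddle point is central.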